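`O=[N+:4]([O-])[C:5](C1OCCO1)(C1OCCO1)[C:6](=[O:2])[O-:1]`

One bond has to break, C6-C5, and the drawing marks no bond that has to form. The reaction as drawn is `O=[N+:4]([O-])[C:5](C1OCCO1)(C1OCCO1)[C:6](=[O:2])[O-:1]>>[O:2]=[C:6]=[O:1].[O-][N+:4]([O-])=[C:5](C1OCCO1)C1OCCO1`.

As drawn, from left to right, this step is a loss of carbon dioxide from a nitroacetate anion.

On the left, C5 bears four substituents: the carboxylate carbon C6, the nitrogen N4 and two ring carbons. Each of the two rings is five-membered and holds two oxygen atoms. In each ring, the carbon that carries the link stands between those two oxygen atoms. N4 carries a formal positive charge and two oxygen atoms, one drawn double-bonded and the other with a formal negative charge. C6 carries O1, drawn with a formal negative charge, and O2, drawn double-bonded.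

Removing C6-C5 leaves C6 bonded to O1 and O2 alone, so this carbon departs as a separate molecule, `[O:2]=[C:6]=[O:1]`. C5 then has three neighbours: N4 and the two ring carbons. The other species on the right is `[O-][N+:4]([O-])=[C:5](C1OCCO1)C1OCCO1`, in which both oxygen atoms on N4 carry a formal negative charge. In the drawing, O1-C6 rises to a double bond, C5-N4 rises to a double bond and the double bond from N4 to oxygen drops to a single bond, while O2-C6 is drawn double on both sides. The carbon dioxide unit is drawn neutral, and the overall negative charge stands on the fragment that holds the two rings.

The drawing leaves open the height of the transition state and its position on the path. The path has a single stage. Here the level is B3LYP-D3(BJ)/ma-def2-SVP (with p functions on hydrogen) in a conductor-like polarizable continuum model of water, energies are told in electronic energy and a barrier is measured from the minimum at the reactant end of the path, save where something else is named; the geometries were optimised in that medium too. By bond order is meant the Wiberg bond order in the IAO basis, by charge the IAO charge.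

At what point of the stretch does C6-C5 pass the midpoint of its change? C6-C5 is half changed at 51% of the stretch of the path in which the bonds change. And where does the transition state lie? 63% of that stretch lies before the transition state.

The bond to look at there is C6-C5. Once 63% of the stretch of the path in which the bonds change lies behind, the electronic energy at B3LYP-D3(BJ)/ma-def2-SVP (with p functions on hydrogen) in a conductor-like polarizable continuum model of water has come to 9.9 kcal/mol above the minimum at the reactant end of the path; C6-C5 measures 2.20 Å (bond order 0.28).

How high is the barrier? The calculation gives a 9.9 kcal/mol barrier at B3LYP-D3(BJ)/ma-def2-SVP (with p functions on hydrogen) in a conductor-like polarizable continuum model of water, in electronic energy, above the minimum at the reactant end of the path, and beside it stands a 14.6 kcal/mol barrier at ωB97M-V/def2-TZVP//B3LYP-D3(BJ)/ma-def2-SVP (with p functions on hydrogen) in a conductor-like polarizable continuum model of water, in electronic energy, above the minimum at the reactant end of the path.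

How far has the bond change come at that saddle point? Judged by how far the bond change has come at the transition state, 67% (under 40% early, over 60% late), the transition state is late; the per cent of the stretch says where it lies on the way, which is another measure.

Beyond the transition state, the bond to look at is still C6-C5. Once 96% of the stretch of the path in which the bonds change lies behind, the electronic energy at B3LYP-D3(BJ)/ma-def2-SVP (with p functions on hydrogen) in a conductor-like polarizable continuum model of water has come to 6.8 kcal/mol above the minimum at the reactant end of the path; C6-C5 measures 2.58 Å (bond order 0.05). The path goes on beyond the point at 96% of that stretch: the energy there is still 3.8 kcal/mol above the minimum at the product end of the path. The step comes with a reaction energy of 3.0 kcal/mol at B3LYP-D3(BJ)/ma-def2-SVP (with p functions on hydrogen) in a conductor-like polarizable continuum model of water, in electronic energy, between the minima at the two ends of the path.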